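`[CH2:4]=[S+:7][O-:8].O=C/[CH:3]=[CH:2]/c1ccco1`

As a synthetic chemist I look at the substituents before anything else. The alkene has two carbons that react, C2 and C3. C2 carries a furan ring, joined through the ring carbon next to the furan oxygen. C3 carries a formyl group, and the aldehyde carbon stands right beside the reacting atom. Each of C2 and C3 has one hydrogen, and the double bond is drawn trans. The other molecule is small: a methylene end, C4, double-bonded to S7, and S7 bonded to O8. S7 has the formal plus charge and O8 the formal minus charge. Nothing sits on C4 apart from its two hydrogens.

The reaction as drawn is `[CH2:4]=[S+:7][O-:8].O=C/[CH:3]=[CH:2]/c1ccco1>>O=C[C@H:3]1[O:8][S:7][CH2:4][C@@H:2]1c1ccco1`. As drawn, from left to right, this step is a 1,3-dipolar cycloaddition of a sulfine (a thiocarbonyl oxide) to an alkene.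

The product holds a ring of five atoms: O8, S7, C4, C2 and C3. Two bonds form, C4-C2 and O8-C3. C4-S7 drops to a single bond, and C2-C3 drops to a single bond as well. The formal charges on S7 and O8 are gone in the product, where S7 has C4 and O8 as neighbours and O8 has S7 and C3. The furan ring stays on C2 and the formyl group stays on C3, and both of these ring carbons are drawn with a defined configuration. The transition state on this path is the exo one, with the formyl group as the reference group.

Now the path itself, starting from the reactant end. The level is B3LYP-D3(BJ)/def2-SVP in the gas phase and the energies are given in electronic energy, unless something else is named; a barrier is counted from the complex of the two partners. The charges are IAO charges and the bond orders are of Wiberg's kind, in the IAO basis.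

The atoms to watch are C4 and C2, and O8 and C3. At 24% of the stretch of the path in which the bonds change the electronic energy at B3LYP-D3(BJ)/def2-SVP in the gas phase is 11.7 kcal/mol above the complex of the two partners, with C4-C2 at 2.35 Å (bond order 0.18), O8-C3 at 2.37 Å (0.14).

Where on this stretch does the transition state lie? The transition state lies at 45% of the stretch of the path in which the bonds change. Judged by how far the bond changes have come, the transition state is central.

How high is it? The calculation gives a 16.3 kcal/mol barrier in electronic energy above the complex of the two partners at B3LYP-D3(BJ)/def2-SVP in the gas phase, and beside it stands a 23.6 kcal/mol barrier in electronic energy above the complex of the two partners at ωB97M-V/def2-TZVP//B3LYP-D3(BJ)/def2-SVP in the gas phase. The path has a single stage.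

What do C4-C2 and O8-C3 show at the product side of the stretch? At 98% of the stretch of the path in which the bonds change the electronic energy at B3LYP-D3(BJ)/def2-SVP in the gas phase is 16.9 kcal/mol below the complex of the two partners, with C4-C2 at 1.57 Å (bond order 0.95), O8-C3 at 1.59 Å (0.88). The point at 98% of that stretch is not the path's end: its energy stands 10.7 kcal/mol above the minimum at the product end of the path. The step has a -27.6 kcal/mol reaction energy in electronic energy between the minima at the two ends of the path at B3LYP-D3(BJ)/def2-SVP in the gas phase.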